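`C[C@@H:9]1[C:1](=O)[CH:6]=[C:3]1c1cccnc1>>C/[CH:9]=[C:3](\c1cccnc1)[CH:6]=[C:1]=O`

`COc1cccc([C:3]2=[CH:6][C:1](=O)[C@@H:9]2C)c1>>COc1cccc(/[C:3]([CH:6]=[C:1]=O)=[CH:9]\C)c1`

Taken from left to right as drawn, the one reaction is an electrocyclic ring opening of a cyclobutenone to a vinylketene and so is the other.

Both reactions have the same four carbons at their centre, and every bond change lies among them. On the left-hand side of the 3-pyridyl member and of the 3-methoxyphenyl member stands a four-membered ring of C1, C6, C3 and C9: C1 is the ketone carbon, C6 and C3 share the ring double bond, and C9 carries a methyl group. On the right-hand side the ring is open, and a chain runs from C9 through C3 and C6 to C1, the central carbon of the ketene. C1-C9 breaks, and the ring is gone. No pair of atoms is bonded on the right that was unbonded on the left. C3-C9 rises to a double bond, C1-C6 rises to a double bond, and C6-C3 drops to a single bond. The one group that is changed is the group on C3: 3-pyridyl in the 3-pyridyl member, 3-methoxyphenyl in the 3-methoxyphenyl member. On both sides it sits directly on C3, an atom whose bonds change. The ring nitrogen of the one group and the methoxy oxygen of the other stand further off.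

Only the kind of energy changes; level and medium stay B3LYP-D3(BJ)/def2-SVP and the gas phase; two reaction energies within 1.0 kcal/mol of each other are too close to call; otherwise the more negative one is named as the lower; neither kind of energy has structures of its own: structures and harmonic frequencies are those of B3LYP-D3(BJ)/def2-SVP; for both members the reaction energy is taken between the reactant and the product, each at its lowest located minimum, right-hand side less left-hand side; a molecule's zero-point-corrected energy takes in, beside the electronic energy, the energy that its harmonic vibrations keep at absolute zero. The reaction energies in electronic energy are 0.2 kcal/mol (the 3-pyridyl member) and 1.3 kcal/mol (the 3-methoxyphenyl member): a difference of 1.1 kcal/mol, and the 3-pyridyl member lies lower. The 3-pyridyl member has a reaction energy of -1.0 kcal/mol in the zero-point-corrected energy, the 3-methoxyphenyl member one of 0.0 kcal/mol; neither is named as the lower, since 1.0 kcal/mol is too close to call. Run the 3-methoxyphenyl member's reaction forwards and the 3-pyridyl member's backwards, on paper: the energy of that exchange is the 3-methoxyphenyl member's reaction energy less the 3-pyridyl member's. From electronic energy to the zero-point-corrected energy, -1.2 kcal/mol is the shift of the 3-pyridyl member's reaction energy and -1.3 kcal/mol that of the 3-methoxyphenyl member's: the difference goes from +1.1 kcal/mol to +1.0 kcal/mol, a change of 0.1 kcal/mol. From 256 reactions of this class 275 pairs were formed and counted: 0.2 kcal/mol is the median size of a difference's change, 1.1 kcal/mol that of a reaction energy's shift; in eight pairs out of ten the change is 0.4 kcal/mol or less; of 198 pairs with a lower member in electronic energy, that member is still the lower in the zero-point-corrected energy in 193, the other one in none, and the call is too close in 5; this pair was itself counted. For a pair of the class that was not counted, estimate the difference in the zero-point-corrected energy by the one in electronic energy; eight times out of ten the two lie within 0.4 kcal/mol; of the 198 ranked pairs the ranking survives in 193; the 0.2 kcal/mol of a difference compares with 1.1 kcal/mol for a reaction energy on its own: at least double; whether the harmonic treatment is right in itself, these counts do not say. This pair: a change of 0.1 kcal/mol in the difference, within the 0.4 kcal/mol that covers eight pairs in ten; the ranking that can be given in electronic energy, with the 3-pyridyl member lower, is too close to call in the zero-point-corrected energy.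

How often such an estimate holds was counted on some computed cases of the class; for further cases it may hold less often.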